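At the reactant end of the path every bond is still as the left side of the drawing has it. The reaction as drawn is `FC(F)(F)[C:9]#[N+:2][S-:5].c1csc([CH:7]=[O:1])c1>>FC(F)(F)[C:9]1=[N:2][S:5][O:1][C@H:7]1c1cccs1`.

In the first molecule a trifluoromethyl group stands on C9, C9 is joined to N2 by a triple bond, and N2 is joined to the terminal atom S5; the drawing puts a plus sign on N2 and a minus sign on S5. The second molecule is an aldehyde on a thiophene ring: C7 bears one hydrogen and the ring, and is joined to O1 by a double bond. On the right of the arrow, C9, N2, S5, O1 and C7 make up a five-membered ring. Two bonds form, C9-C7 and S5-O1. C7-O1 drops to a single bond, and C9-N2, triple on the left, is drawn double on the right. C7 now carries four different neighbours, and the drawing gives it one configuration. The thiophene ring and the trifluoromethyl group are drawn alike on both sides. The drawing leaves open the height of the barrier, the place of the transition state on the path, and the energy between the two ends.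

As drawn, from left to right, this step is a 1,3-dipolar cycloaddition of a nitrile sulfide to a carbonyl group. This way round is computed here as a rival to the other one; whether partners of these two kinds take it in an experiment is not said here.

The conventions come next. Energies are given in electronic energy at B3LYP-D3(BJ)/def2-SVP in the gas phase, unless something else is named, and a barrier is counted from the complex of the two partners. The charges are IAO charges and the bond orders are of Wiberg's kind, in the IAO basis.

How far from each other stand C9 and C7, and S5 and O1, at the opening of the stretch in which the bonds change? At 3% of the stretch of the path in which the bonds change the electronic energy at B3LYP-D3(BJ)/def2-SVP in the gas phase is 5.8 kcal/mol above the complex of the two partners, with C9-C7 at 2.50 Å (bond order 0.06), S5-O1 at 2.82 Å (0.04).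

Where does the transition state lie? The transition state lies at 49% of the stretch of the path in which the bonds change. Judged by how far the bond changes have come, the transition state is early. Along the path the bonds change in one stage.

How high does the transition state stand? The calculation gives a 16.7 kcal/mol barrier in electronic energy above the complex of the two partners at B3LYP-D3(BJ)/def2-SVP in the gas phase, with a 17.3 kcal/mol barrier in electronic energy above the complex of the two partners at ωB97M-V/def2-TZVP//B3LYP-D3(BJ)/def2-SVP in the gas phase beside it.

On the descent from the transition state, the bonds to look at are again C9-C7 and S5-O1. At 73% of the stretch of the path in which the bonds change the electronic energy at B3LYP-D3(BJ)/def2-SVP in the gas phase is 8.8 kcal/mol above the complex of the two partners, with C9-C7 at 1.65 Å (bond order 0.82), S5-O1 at 2.22 Å (0.58). The point at 73% of that stretch is not the path's end: its energy stands 20.3 kcal/mol above the minimum at the product end of the path. Over the whole path, the calculation gives a -11.5 kcal/mol reaction energy in electronic energy between the minima at the two ends of the path at B3LYP-D3(BJ)/def2-SVP in the gas phase. This step's reaction energy is better taken from ωB97M-V/def2-TZVP, which on the same geometries gives -27.8 kcal/mol.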